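Look first at what is drawn, `Fc1ccccc1[C:1]#[N+:8][S-:9].CC(=O)[C:4]#[CH:3]>>CC(=O)[c:4]1[c:1](-c2ccccc2F)[n:8][s:9][cH:3]1`: a fluorophenyl ring sits on C1, next to N8 and the terminal S9, an acetyl group sits on C4, and C3 bears only a hydrogen. As drawn, from left to right, this step is a 1,3-dipolar cycloaddition of a nitrile sulfide to an alkyne. Two bonds form, C1-C4 and S9-C3. The product holds a five-membered ring.

What could be claimed before any calculation? The forecaster reasoned that a short-lived dipole with a large, polarizable sulfur end should react readily. The acetyl group was thought to lower the unoccupied orbital of the alkyne and speed the addition. It reasoned that sulfur would prefer the carbon next to the carbonyl, so this route should be the less favoured one and cost somewhat more than the best possible path. The forecaster expected a strongly downhill exchange, since a reactive dipole and a triple bond would become a ring with two new sigma bonds.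

Those claims need testing. What follows is electronic energy at ωB97M-V/def2-TZVP on geometries from B3LYP-D3(BJ)/def2-SVP in the gas phase wherever nothing else is named, with each barrier counted from the separated molecules. For the climb to the saddle point, the calculation finds a barrier in electronic energy above the separated molecules at ωB97M-V/def2-TZVP//B3LYP-D3(BJ)/def2-SVP in the gas phase that comes to 4.3 kcal/mol. The blind forecast of 12.0 kcal/mol for the barrier in electronic energy above the separated molecules at ωB97M-V/def2-TZVP//B3LYP-D3(BJ)/def2-SVP in the gas phase was 7.7 kcal/mol too high.

Is bare electronic energy the right quantity to trust? Zero-point energy is the vibrational energy that a molecule keeps even at absolute zero. Including it yields a barrier in electronic energy with zero-point energy above the separated molecules at ωB97M-V/def2-TZVP//B3LYP-D3(BJ)/def2-SVP in the gas phase that comes to 4.9 kcal/mol. Enthalpy brings a barrier in enthalpy above the separated molecules at ωB97M-V/def2-TZVP//B3LYP-D3(BJ)/def2-SVP in the gas phase that comes to 4.6 kcal/mol. What about free energy? Here the calculation has a barrier in free energy (harmonic, 1 atm) above the separated molecules at ωB97M-V/def2-TZVP//B3LYP-D3(BJ)/def2-SVP in the gas phase that comes to 17.5 kcal/mol. Put as a shift, going from electronic energy to free energy (harmonic, 1 atm) at B3LYP-D3(BJ)/def2-SVP in the gas phase raises the barrier, counted from the separated molecules, by 13.2 kcal/mol. How much hangs on the low modes? Their treatment brings a barrier in free energy (low modes after Grimme, 1 atm) above the separated molecules at ωB97M-V/def2-TZVP//B3LYP-D3(BJ)/def2-SVP in the gas phase that comes to 18.5 kcal/mol. The standard state is a choice too. The harmonic count yields a barrier in free energy (harmonic, 1 M) above the separated molecules at ωB97M-V/def2-TZVP//B3LYP-D3(BJ)/def2-SVP in the gas phase that comes to 15.6 kcal/mol. The low-mode count yields a barrier in free energy (low modes after Grimme, 1 M) above the separated molecules at ωB97M-V/def2-TZVP//B3LYP-D3(BJ)/def2-SVP in the gas phase that comes to 16.6 kcal/mol.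

From where should the count start? The two partners also form a complex. Counted from it, the calculation has a barrier in electronic energy above the complex of the two partners at ωB97M-V/def2-TZVP//B3LYP-D3(BJ)/def2-SVP in the gas phase that comes to 11.9 kcal/mol. The free-energy count from that complex brings a barrier in free energy (harmonic, 1 M) above the complex of the two partners at ωB97M-V/def2-TZVP//B3LYP-D3(BJ)/def2-SVP in the gas phase that comes to 13.2 kcal/mol. Counted from the complex of the two partners the barrier in electronic energy at B3LYP-D3(BJ)/def2-SVP in the gas phase is 9.7 kcal/mol higher than counted from the separated molecules. The depth of the complex is no sharp number here: in a double-zeta basis close partners borrow each other's basis functions, and that lowers both the complex and the transition state by a few kcal/mol against the separated molecules.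

Where does the step lead? The first check is a -72.5 kcal/mol reaction energy in electronic energy between the minima at the two ends of the path at B3LYP-D3(BJ)/def2-SVP in the gas phase. The path has a -82.2 kcal/mol reaction energy in electronic energy between the minima at the two ends of the path at ωB97M-V/def2-TZVP//B3LYP-D3(BJ)/def2-SVP in the gas phase. The molecules show a -89.5 kcal/mol reaction energy in electronic energy between the separate, relaxed molecules of the two sides at ωB97M-V/def2-TZVP//B3LYP-D3(BJ)/def2-SVP in the gas phase. The blind forecast of -70.0 kcal/mol for the reaction energy in electronic energy between the separate, relaxed molecules of the two sides at ωB97M-V/def2-TZVP//B3LYP-D3(BJ)/def2-SVP in the gas phase was 19.5 kcal/mol too high.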